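Here is the problem as it is set. We have the rearrangement `[H]/N=[C:9]1/[N:6]=[CH:5]C/[C:4]1=N\[H]>>[H]/N=[C:4]1\C[CH:5]1[N:6]=[C:9]=N`, a single molecule on each side. How high is the barrier, and how long are C4-C5 and C9-C4 at the transition state? On the convention, energies are given in electronic energy at B3LYP-D3/TZVP in the gas phase, unless something else is named, and a barrier is counted from the reactant as the data set optimised it on its own. The energies are the RGD1 data set's own, at B3LYP-D3/TZVP; the set assigned the saddle point to this reaction with a trained classifier and reports no path followed from it at a DFT level; bond orders and charges are ours, at B3LYP-D3(BJ)/def2-SVP on the data set's geometries.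

Let us read the structures. The reactant `[H]/N=[C:4]1\C[CH:5]=[N:6]\[C:9]1=N\[H]` is a five-membered ring. C9 and C4 are neighbours in it, and each carries an imine group outside the ring. N6 sits between C9 and C5, with a double bond drawn to C5, and a methylene carbon ties C5 to C4. The product `[H]/N=[C:4]1\C[CH:5]1[N:6]=[C:9]=N` holds a three-membered ring made of C4, the methylene carbon and C5. N6 now hangs on C5 outside that ring, and C9 stands in the middle of a cumulated chain of nitrogen, carbon and nitrogen. So the bookkeeping is short: C9-C4 breaks and C4-C5 forms. C5-N6 drops to a single bond, and C9-N6 rises to a double bond. The four reacting atoms C4, C5, N6 and C9 form a ring of four atoms at the saddle point.

What would one say without a computer? The forecaster pictured C4 shifting from C9 to C5 over the imine unit. It reasoned that a bond joining two trigonal carbons has to be given up while a new one closes onto a former double bond. In the forecaster's view C4 would be held strongly by neither partner at the saddle point, and the small ring should already cost something there. The forecaster argued that the imine on C4 could spread the developing electron deficiency, and that the growing cumulene would lend some stability. It concluded that such a shift should be slow yet within thermal reach. For the geometry, the forecaster expected C9-C4 to be well stretched, and it expected C4-C5 to be somewhat shorter.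

Now the geometry. The calculation gives lengths of 1.89 Å for C4-C5 and 2.09 Å for C9-C4 at the transition state. For the new bond, the forecast of 1.95 Å for C4-C5 came out 0.06 Å too long, which counts as a hit. For the old one, the forecast of 2.10 Å for C9-C4 came out 0.01 Å too long, which counts as a hit.

How far has each bond changed? We need a definition here: bond orders are Wiberg bond orders in the IAO basis and charges are IAO charges, at B3LYP-D3(BJ)/def2-SVP on the data set's geometries. With that in hand, C4-C5 has made 48% of its change in bond order at the transition state, and C9-C4 has made 67% of its change in bond order. The two bonds to N6 appear in the calculation as C9-N6 with a bond order of 1.49 and C5-N6 with a bond order of 1.27.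

Then the question of height. The calculation gives a barrier of 89.2 kcal/mol in electronic energy at B3LYP-D3/TZVP in the gas phase (above the reactant as the data set optimised it on its own). Set beside that number, the blind forecast of 48.0 kcal/mol for the barrier in electronic energy at B3LYP-D3/TZVP in the gas phase (above the reactant as the data set optimised it on its own) came out 41.2 kcal/mol too low. For the two sides of the equation the calculation gives a reaction energy of 33.0 kcal/mol in electronic energy at B3LYP-D3/TZVP in the gas phase (between the molecules of the two sides, each as the data set optimised it on its own). For the way back it gives a reverse barrier of 56.2 kcal/mol in electronic energy at B3LYP-D3/TZVP in the gas phase (above the product as the data set optimised it on its own).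

Answer: a barrier of 89.2 kcal/mol in electronic energy at B3LYP-D3/TZVP in the gas phase (above the reactant as the data set optimised it on its own); C4-C5 at 1.89 Å and C9-C4 at 2.09 Å at the transition state.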